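`[Au+:1]<-1(<-[C:6]2N(c3c(cccc3C(C)C)C(C)C)C=CN2c2c(cccc2C(C)C)C(C)C)<-[C:3](c2c(c(cc(Cl)c2)C2=[N:7]N(C(C)=O)CC2)[NH2:4])#[C:5]1C`

Next to the gold atom Au1 sit C6 and the alkyne carbons C3 and C5, and we put the whole step on the board: `[Au+:1]<-1(<-[C:6]2N(c3c(cccc3C(C)C)C(C)C)C=CN2c2c(cccc2C(C)C)C(C)C)<-[C:3](c2c(c(cc(Cl)c2)C2=[N:7]N(C(C)=O)CC2)[NH2:4])#[C:5]1C>>[Au:1](<-[C:6]1N(c2c(cccc2C(C)C)C(C)C)C=CN1c1c(cccc1C(C)C)C(C)C)[C:3]1=[C:5](C)[NH2+:4]c2c(C3CCN(C(C)=O)[N:7]=3)cc(Cl)cc21`

The neural network potential OrbMol v2 produced both geometries and energies. Arrows mark atoms through which ligands lend electrons to the metal, and arrows from neighbouring carbons stand together for one side-on hold. The ligands of Au1 at the start include a bis(diisopropylphenyl) imidazolylidene carbene. As the drawing has it, C5-N4 forms while Au1-C5 breaks. What happens here is the closure of a five-membered ring by a neighbouring heteroatom on a gold-bound alkyne. Let us label the rest of the frame: C5 carries a methyl group, and C3 carries an aryl ring that bears chlorine, the amine N4 with its hydrogen H4, and a ring holding the imine nitrogen N7, whose neighbouring nitrogen bears an acetyl group.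

The forecaster saw the structures, the type of step, the method and a remark on the start, and no number. The forecaster took the carbene as a strong donor that made the gold cation a good alkyne activator and held the metal firmly as it slid onto C3. The methyl on C5 seemed a help, for that carbon could carry positive charge, and the aryl group on C3 suited the final bond from gold to that carbon. Against this, the forecaster judged N4 a weak nucleophile, an aniline nitrogen with its lone pair delocalised into a ring bearing an electron-withdrawing chlorine, and one that had to give up that conjugation as it turned ammonium-like. The forecaster also judged that the endo closure imposed an awkward attack angle and bent the alkyne strongly before good overlap developed, and that together these pointed to a moderate barrier. For the energy of reaction the forecaster looked above all to N7, reasoning that H4 turned acidic as N4 gained positive charge and then bonded strongly to N7, which stabilised the late saddle region and the product in the gas phase. An aromatic-like indole skeleton offered further help, though the protonated nitrogen interrupted it, and moderate exothermicity seemed the likely outcome. The forecaster expected the saddle to be somewhat early to central, with the forming bond still long and the gold already well slipped.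

Now we turn to the calculation and take the labels in turn. How far does N4 travel towards C5? C5-N4 goes from 2.28 Å at the saddle point to 1.50 Å in the second minimum. For C5-N4 at the saddle the guess stood at 2.00 Å, 0.28 Å too short. What does the gold do meanwhile? Au1-C5 is 2.23 Å in the first minimum, 2.69 Å in the transition structure and 3.07 Å in the second minimum. The guess of 2.70 Å for Au1-C5 in the transition structure ended up 0.01 Å too long. What happens between H4 and N7? At the transition state the contact H4···N7 comes to 2.0 Å; it is 1.9 Å in the first minimum and 2.4 Å in the second minimum. The contact lengthens as the ring closes, so the guess that H4 would come to bond strongly to N7 did not hold. Next we look at the alkyne carbons themselves. At the transition state Au1-C3 is 2.08 Å; it is 2.23 Å in the first minimum and 2.04 Å in the second minimum. C3-C5 runs from 1.23 Å in the first minimum to 1.26 Å at the saddle point and to 1.34 Å in the second minimum. We add the angles to the board: the angle Au1-C3-C5 reads 105° at the transition state, against 74° in the first minimum and 130° in the second minimum, and at the transition state the angle C6-Au1-C3 is 173°, in the second minimum 175°.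

We move on to the energies. OrbMol v2 imitates ωB97M-V/def2-TZVPD, and a small network taught at this level on similar steps corrected its electronic energies. The complex holds one positive charge overall, with no counterion. The zero is the starting minimum, with gas-phase electronic energy, unless said otherwise. The step takes a climb of 13.5 kcal/mol in electronic energy to the saddle point. The barrier belongs to one starting conformer. The forecast of 14.0 kcal/mol for the barrier in electronic energy ended up 0.5 kcal/mol too high. The end lies 12.8 kcal/mol below the start in electronic energy. The guess for end minus start in electronic energy, -8.0 kcal/mol, turned out 4.8 kcal/mol too high. That leaves 26.3 kcal/mol in electronic energy for the reverse step. Zero-point energy is left out of the electronic energies. The thermal terms were taken from the potential without the correction. We then write down a free energy barrier of 15.4 kcal/mol at 298 K and one atmosphere (low modes treated after Grimme). The free energy of the step at 298 K comes to -7.9 kcal/mol.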